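`c1coc([C@@H:3]2[CH:9]=[CH:5][S:4]2)c1>>c1coc(/[CH:3]=[CH:9]/[CH:5]=[S:4])c1`

`Fc1ccc([C@H:3]2[CH:9]=[CH:5][S:4]2)cc1>>Fc1ccc(/[CH:3]=[CH:9]/[CH:5]=[S:4])cc1`

Each of the two reactions drawn here, read from left to right, is a four-electron ring opening of a 2H-thiete.

One swap separates the two structures: the group on C3, a furan ring in the 2-furyl member and a fluorinated benzene ring in the 4-fluorophenyl member. Everything else in the two drawings is shared, labels included, except that C3 is drawn with opposite handedness in the two reactants, which does not affect the barriers. Each starting molecule is a four-membered ring of three carbons and one sulfur, with one carbon-carbon double bond in it. Going round the ring: C3 is bonded to S4 and C9, S4 to C5, and C5-C9 is drawn double. Besides its two ring bonds, C3 carries one hydrogen and the group. In the 2-furyl member, the attachment carbon of the group is next to the furan oxygen; in the 4-fluorophenyl member, the fluorine stands para to the attachment carbon.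

For both reactions: S4-C3 breaks, and that opens the ring. S4-C5 rises to a double bond, C9-C3 rises to a double bond, and C5-C9 drops to a single bond. The group sits directly on C3, an atom of the breaking bond. Each product is an open-chain thioaldehyde, an isomer of its reactant: S4 is the terminal atom, double-bonded to C5, and the C9-C3 double bond is drawn trans, with the group on C3 at the other end of the chain.

A gap is called only where it is larger than 1.0 kcal/mol; no structure is optimised anew for either level: the geometries are those of B3LYP-D3(BJ)/def2-SVP; the two barriers have one kind of zero: the reactant at its lowest located minimum; the barriers are told in electronic energy, in the gas phase.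

At B3LYP/def2-SVP, the 2-furyl member has a barrier of 11.3 kcal/mol and the 4-fluorophenyl member one of 13.4 kcal/mol; the gap is 2.1 kcal/mol, and the lower barrier is the 2-furyl member's.

For the 2-furyl member the barrier at B3LYP-D3(BJ)/def2-SVP is 11.7 kcal/mol, for the 4-fluorophenyl member it is 14.0 kcal/mol; the gap is 2.3 kcal/mol, and the lower barrier is the 2-furyl member's.

The 2-furyl member's barrier moves by +0.4 kcal/mol from B3LYP/def2-SVP to B3LYP-D3(BJ)/def2-SVP, the 4-fluorophenyl member's by +0.6 kcal/mol: the gap (the 4-fluorophenyl member's barrier less the 2-furyl member's) goes from +2.1 kcal/mol to +2.3 kcal/mol and so moves by 0.2 kcal/mol.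

Taking the counted pairs of the class together, 54 pairs of 45 reactions, the same change of level moves a barrier by 0.5 kcal/mol in the median and a pair's gap by 0.2 kcal/mol, sizes without sign; eight of ten gaps move by 0.6 kcal/mol or less; of the 38 pairs whose gap is called at B3LYP/def2-SVP, the order is kept at B3LYP-D3(BJ)/def2-SVP by 37, turned round by none and too close to call for 1; this pair is among those counted.

For a further pair of this class, the estimate of the gap at B3LYP-D3(BJ)/def2-SVP is the gap at B3LYP/def2-SVP, to within 0.6 kcal/mol in eight cases of ten; a single barrier is another matter: its median move, 0.5 kcal/mol, is at least twice the gap's, 0.2 kcal/mol; the 0.6 kcal/mol comes from the spread of the gaps' moves and holds nothing of the error of either level.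

This pair's gap moves by 0.2 kcal/mol, within the 0.6 kcal/mol that eight of ten keep; and the order stands: the lower barrier is the 2-furyl member's at B3LYP/def2-SVP and at B3LYP-D3(BJ)/def2-SVP.

How often such an estimate holds was counted on some computed cases of the class; for further cases it may hold less often.

B3LYP-D3(BJ)/def2-SVP puts the barriers too low: on the same geometries ωB97M-V/def2-TZVP gives 20.2 kcal/mol for the 2-furyl member and 21.6 kcal/mol for the 4-fluorophenyl member.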